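A: The forecaster could see the two structures, the bonds that change, the level, the medium and what was asked. It could see no number of the calculation. The reaction as drawn is `C[O:6][CH:2](O)[CH:5](C)[CH2:8]N>>C[O:6][CH:5](C)[CH:2](O)[CH2:8]N`.

B: What can anyone read off that drawing?

A: In the reactant, C2 carries the methoxy oxygen O6, a hydroxyl group and C5, while C5 carries a methyl group and the aminomethyl carbon C8. In the product, O6 stands on C5 and C8 stands on C2, and the hydroxyl group stays on C2. So C2-C8 and C5-O6 form, while C5-C8 and C2-O6 break. C2 goes from two oxygens to one, and C5 goes from none to one.

B: How did the forecaster read the event?

A: The forecaster reasoned that the two groups would trade places across the bond joining C2 and C5 in one concerted exchange. It pictured C2, C5, C8 and O6 all partially bonded in a four-centre arrangement.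

B: Four atoms at once in a neutral molecule. What would help that along?

A: In the forecaster's view nothing would help much. It thought that no charge would be separated. It reasoned that no lone pair would assist in an allowed fashion. The forecaster expected the barrier of a thermally forbidden double shift in a neutral saturated molecule.

B: And where on the path would the transition state fall?

A: The forecaster reasoned that C2 would give up the stabilisation of its two oxygens, and that the product would sit somewhat above the reactant. The forecaster concluded that such a profile would have a central transition state.

B: Where would the migrating carbon be at that point?

A: The forecaster pictured C8 between C2 and C5. It expected both of those contacts to be stretched beyond a normal single bond and to stop short of full separation. It also expected the forming C2-C8 bond to be longer than the breaking C5-C8 bond.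

B: Then on to the calculation. How high is the climb?

A: The convention comes with it: barriers are counted from the minimum at the reactant end of the path; unless something else is named they are given in electronic energy, in the gas phase, at ωB97M-V/def2-TZVP//B3LYP-D3(BJ)/def2-SVP. The calculation gives a 95.9 kcal/mol barrier in electronic energy above the minimum at the reactant end of the path at ωB97M-V/def2-TZVP//B3LYP-D3(BJ)/def2-SVP in the gas phase. The blind forecast of 58.0 kcal/mol for the barrier in electronic energy above the minimum at the reactant end of the path at ωB97M-V/def2-TZVP//B3LYP-D3(BJ)/def2-SVP in the gas phase lies 37.9 kcal/mol under the calculated value.

B: And the two ends of the path?

A: Here the computed minima give a reaction energy in electronic energy between the minima at the two ends of the path at ωB97M-V/def2-TZVP//B3LYP-D3(BJ)/def2-SVP in the gas phase that comes to 5.1 kcal/mol.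

B: Now the lengths. What happens to the breaking C5-C8 bond?

A: The optimised structures have a C5-C8 distance of 1.55 Å at the reactant end of the path and a C5-C8 distance of 2.13 Å at the transition state. The forecast of 1.95 Å for C5-C8 is 0.18 Å shorter than the calculated value.

B: And the new bond to C8?

A: On the computed path we meet a C2-C8 distance of 1.54 Å at the product end of the path and a C2-C8 distance of 2.27 Å at the transition state. The forecast of 2.10 Å for C2-C8 is 0.17 Å shorter than the calculated value.

B: What about the oxygen, which the forecast put no distance on?

A: On the side it leaves there is a C2-O6 distance of 1.41 Å at the reactant end of the path, with a C2-O6 distance of 2.51 Å at the transition state. On the side it reaches there is a C5-O6 distance of 1.41 Å at the product end of the path, with a C5-O6 distance of 2.22 Å at the transition state.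

B: Distances are one measure. How far has each bond come in electronic terms?

A: For the scale, bond orders are Wiberg bond orders in the IAO basis and charges are IAO charges, at B3LYP-D3(BJ)/def2-SVP. Of the two forming bonds, the bond order of C2-C8 at the transition state, 0.25, is larger than that of C5-O6, 0.16. Of the two breaking bonds, the bond order of C2-O6 at the transition state, 0.07, is smaller than that of C5-C8, 0.35. C2-O6 has made 95% of its change in bond order at the transition state, and C5-C8 has made 64% of its change in bond order. C2-C8 has made 25% of its change in bond order, and C5-O6 has made 14% of its change in bond order.

B: What do the atoms carry meanwhile?

A: The oxygen shows a charge of -0.39 e on O6 at the reactant end of the path and a charge of -0.69 e on O6 at the transition state. The carbon receiving it shows a charge of -0.14 e on C5 at the reactant end of the path and a charge of -0.02 e on C5 at the transition state. The forecast that no charge would be separated does not hold.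

B: And the transition state as a whole?

A: The path has a single stage, with a synchronicity of 0.59 at the transition state. The four forming and breaking bonds have made 50% of their change in bond order on average at the transition state. The blind forecast that the transition state would be central holds: the transition state is central.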